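How far along its path does the saddle point of the step `[Cl:8][C:7][Cl:9].COC(=O)OC[C:3]#[CH:4]>>COC(=O)OC[C:3]1=[CH:4][C@@:7]1([Cl:8])[Cl:9]` lie, and where does that place it among steps of its class?

Two bonds have to be made, C7-C4 and C7-C3, and neither exists in the reactants. No bond has to be broken outright: as drawn, every atom stays joined to the neighbours it had. Beside the two new bonds, the drawn change lies in C4-C3, a triple bond in the alkyne and a double bond in the product. Cl8-C7 and C7-Cl9 are drawn as single bonds on both sides.

As drawn, from left to right, this step is an addition of a singlet carbene to an alkyne (a cyclopropene forms).

One partner, `[Cl:8][C:7][Cl:9]`, is a single carbon, C7, that carries two chlorine atoms, Cl8 and Cl9, and nothing else. The other partner, `[CH:4]#[C:3]COC(=O)OC`, is a terminal alkyne whose triple bond joins C3 and C4. C4 is the terminal carbon and carries one hydrogen atom. C3 is the internal carbon and carries a methylene group. That methylene group is bound through an oxygen atom to the carbonyl carbon of a carbonate, and the second single-bonded oxygen of the carbonate holds a methyl group. The two ends of the triple bond therefore differ as drawn: C3 has the carbon substituent with the carbonate one atom further out on its oxygen, while C4 has its hydrogen.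

The product `COC(=O)OC[C:3]1=[CH:4][C:7]1([Cl:8])[Cl:9]` contains a three-membered ring made of C3, C4 and C7. The ring's double bond joins C3 and C4. C7 ends up bonded to both alkyne carbons, so this one carbon closes the ring through two bonds in the same step. In the product C7 has four neighbours, Cl8, Cl9, C3 and C4, where the carbene had two. C3 now has three neighbours: C4, C7 and the methylene group. C4 also has three: C3, C7 and its hydrogen. The carbonate stays as drawn and takes part in none of the bonds that change.

How far have C7-C4 and C7-C3 come at the saddle point of this step, and how does it stand among its like?

How far a bond has come means the share that it has made of its change in Wiberg bond order between the path's two ends; energies are electronic, at B3LYP-D3(BJ)/def2-SVP, in the gas phase, counted from the complex of the two partners. The barrier comes to 3.5 kcal/mol, the reaction energy to -68.1 kcal/mol. At the saddle point C7-C4 measures 2.64 Å (bond order 0.26) and C7-C3 measures 2.14 Å (bond order 0.29). 25%: so far, on the mean, the two forming bonds have come at the saddle point; over 45 steps of the class, computed alike, the median is 26%, and the middle eight tenths run from 18% to 31%: this step lies inside that span. Halved at the median of their reaction energies, -66.8 kcal/mol, these steps show a median of 26% at the saddle points of the more downhill half and of 24% in the other half: in this class the two halves do not part clearly; this step is of the more downhill half. Its class beside two others computed alike, in the order of their median reaction energies; each gives that median and the median of how far the bonds have come at the saddle points: this step's own class, 45 steps: -66.8 kcal/mol, 26%; 174 steps of the kind a 6 pi electrocyclic ring closure: -22.7 kcal/mol, 40%; 34 steps of the kind a Nazarov cyclisation: -2.8 kcal/mol, 45%.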